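Let us look first at what sits on the reacting atoms in `C[N-:7][N+:6]#[C:2]C(F)(F)F.COC[N:4]=[CH2:3]>>COC[N:4]1[C:2](C(F)(F)F)=[N:6][N:7](C)[CH2:3]1`. C2 carries a trifluoromethyl group and N7 carries a methyl group, with N6 between these two atoms in the chain. On the other molecule, N4 carries a methoxymethyl group and C3 is a methylene end. Partner A is `C[N-:7][N+:6]#[C:2]C(F)(F)F`, which bears C2, N6 and N7, and partner B is `[CH2:3]=[N:4]COC`, which bears C3 and N4. The step drawn here, read from left to right, is a 1,3-dipolar cycloaddition of a nitrile imine to an imine.

Two bonds form, C2-N4 and N7-C3, and they close a five-membered ring. N4-C3 drops to a single bond, and C2-N6 is drawn triple on the left and double on the right. That leaves us with open questions on the board. Do C2-N4 and N7-C3 change in step, or does one of them lead? Which partner gives electrons? What does it cost to bend each partner into shape?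

Charges are IAO charges and bond orders are Wiberg bond orders in the IAO basis, at B3LYP-D3(BJ)/def2-SVP. We start with the geometry of the saddle point. The optimised structure has 2.10 Å for C2-N4 and 2.94 Å for N7-C3 at the transition state. The finished ring has C2-N4 measuring 1.40 Å at the product end of the path and N7-C3 measuring 1.46 Å. How far has each new bond come? C2-N4 stands at 23% of its change in bond order at the transition state, and N7-C3 stands at 6% of its change in bond order. Along the path C2-N4 changes before N7-C3. What about the old multiple bonds? The structure holds a C2-N6 bond order of 1.92 at the transition state and an N4-C3 bond order of 1.87. Where between the two ends does this structure lie? The transition state is early. And what does the whole path look like? The path runs in two stages through a single transition state, with no minimum between them.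

Now for the flow of electrons. Partner B has given up 0.14 e of charge at the transition state, and partner A has taken up 0.14 e of charge at the transition state.

Energies come next. The setting, unless another is named: electronic energy, ωB97M-V/def2-TZVP//B3LYP-D3(BJ)/def2-SVP, the gas phase; a barrier is measured from the complex of the two partners. Among the frontier orbitals, the gap from the HOMO of partner B to the LUMO of partner A at B3LYP-D3(BJ)/def2-SVP, 5.4 eV, is smaller than the gap from the HOMO of partner A to the LUMO of partner B at B3LYP-D3(BJ)/def2-SVP, 6.7 eV. Then we turn to the cost of bending. The electronic distortion energy of partner A at B3LYP-D3(BJ)/def2-SVP in the gas phase, 8.3 kcal/mol, is larger than that of partner B, 1.1 kcal/mol. Against this cost stands an electronic interaction energy of -13.5 kcal/mol between the two distorted partners at the transition state at B3LYP-D3(BJ)/def2-SVP in the gas phase. How high is the climb, then? The calculation gives a barrier of 5.5 kcal/mol in electronic energy above the complex of the two partners at ωB97M-V/def2-TZVP//B3LYP-D3(BJ)/def2-SVP in the gas phase. And where does the step end? The path finishes with a -64.0 kcal/mol reaction energy in electronic energy between the minima at the two ends of the path at ωB97M-V/def2-TZVP//B3LYP-D3(BJ)/def2-SVP in the gas phase.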